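`CC[C:8]1=[CH:7][CH2:9][S:4](=O)(=O)[C@@H:5]1c1ccccc1`

C9-S4 and C5-S4 are the two bonds to ask about, and the step that holds them is `CC[C:8]1=[CH:7][CH2:9][S:4](=O)(=O)[C@@H:5]1c1ccccc1>>CC/[C:8]([CH:7]=[CH2:9])=[CH:5]/c1ccccc1.O=[S:4]=O`.

As drawn, from left to right, this step is a cheletropic loss of sulfur dioxide from a 3-sulfolene to a diene.

What stands on the left side? One molecule, `CC[C:8]1=[CH:7][CH2:9][S:4](=O)(=O)[C@@H:5]1c1ccccc1`, built on a five-membered ring of S4, C5, C8, C7 and C9, with a carbon-carbon double bond between C7 and C8. S4 is a sulfur atom in that ring, and it bears two oxygen atoms, each drawn with a double bond.

What stands on the right side? Two molecules: the open-chain diene `[CH2:9]=[CH:7]/[C:8](=[CH:5]\c1ccccc1)CC` and sulfur dioxide, `O=[S:4]=O`. The chain C9, C7, C8, C5 is the backbone of the diene. S4 and its two oxygen atoms make up the sulfur dioxide.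

Which bonds are gone, and which are new? C9-S4 breaks, and C5-S4 breaks. No pair of atoms that stood apart on the left is bonded on the right; the change among the carbons is one of drawn bond order. C9-C7 rises to a double bond, C8-C5 rises to a double bond, and C7-C8 drops to a single bond.

What sits at the reacting carbons? C5 carries a phenyl group and one hydrogen, and it is a stereocentre on the left and a doubly bonded carbon on the right. C8 carries an ethyl group. C9 is a methylene in the ring and a methylene end in the diene. The diene is drawn with its phenyl and ethyl groups on opposite sides of C8-C5.

Both reaction energies are taken between the separate, relaxed molecules of the two sides, the reactant side's energy being taken off the product side's; everything here is at B3LYP-D3(BJ)/def2-SVP in the gas phase, the geometries and harmonic frequencies too; the class is one in which one molecule becomes two.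

This step's reaction energy: 10.6 kcal/mol in electronic energy, 7.2 kcal/mol with zero-point energy; the correction is -3.4 kcal/mol.

Zero-point energy is what vibrations hold even at absolute zero; two molecules made from one have fewer vibrations together than the one had.

Class aside, over 8,144 computed steps in which one molecule becomes two, none larger than 24 non-hydrogen atoms, -3.8 kcal/mol is the median correction, and from -5.0 kcal/mol to -2.4 kcal/mol lie four in five; for any such step of a class not counted here: take 3.8 kcal/mol off its electronic reaction energy; margin 1.4 kcal/mol.

The 493 steps counted for this class have their median correction at -3.5 kcal/mol, and four in five of the corrections lie between -3.8 kcal/mol and -3.2 kcal/mol; the step told here stands inside that range.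

To estimate the reaction energy with zero-point energy of a further step of this class, take 3.5 kcal/mol off its electronic reaction energy and allow 0.3 kcal/mol, that range's farthest reach from its median; neither margin says how accurate a reaction energy is at this level: each measures the spread of the correction.

On this step the coarser rule gives 6.8 kcal/mol against 7.2 kcal/mol computed: 0.4 kcal/mol apart, inside the coarser rule's margin of 1.4 kcal/mol.

The class's rule on this step: 10.6 kcal/mol less 3.5 kcal/mol gives 7.1 kcal/mol, 0.1 kcal/mol from the computed 7.2 kcal/mol, inside the class's margin of 0.3 kcal/mol; on this step the class's rule is the closer of the two. This step's electronic reaction energy is better taken from ωB97M-V/def2-TZVP, which on the same geometries gives +19.3 kcal/mol.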